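Start with what is drawn. The diene is furan, `o1[cH:2][cH:8][cH:7][cH:6]1`, a five-membered ring whose oxygen sits between C2 and C6. The partner is the fluorinated quinone `O=C1C=CC(=O)[CH:3]=[C:9]1F`. Its reacting double bond is C9-C3: C9 carries the fluorine, C3 a hydrogen, and each of the two carbons stands next to a carbonyl group. In the product `O=C1C=CC(=O)[C@@H:3]2[C@@H:6]3O[C@@H:2]([CH:8]=[CH:7]3)[C@:9]12F` the bonds C2-C9 and C6-C3 are new bonds. C8-C7 rises to a double bond, and C9-C3 drops to a single bond. The ring oxygen ends up as a bridge between C2 and C6. The path treated is the exo one, and its reacting atoms form a ring of six.

The forecaster reasoned that the two carbonyl groups and the fluorine make the quinone double bond hungry for electrons, so that the barrier should stay moderate. It also reasoned that furan would have to give up its cyclic stabilisation on the way, which should push the barrier up. For the same reason, and for the cost of the oxygen-bridged bicycle, the forecaster expected a product that lies below the starting materials by a limited amount.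

Now to the numbers, with the convention said once: the level is ωB97M-V/def2-TZVP//B3LYP-D3(BJ)/def2-SVP in the gas phase and the energies are given in electronic energy, unless something else is named; a barrier is counted from the separated molecules. The saddle point has a barrier in electronic energy above the separated molecules at ωB97M-V/def2-TZVP//B3LYP-D3(BJ)/def2-SVP in the gas phase that comes to 17.1 kcal/mol. On the height of the climb, the blind forecast of 16.5 kcal/mol for the barrier in electronic energy above the separated molecules at ωB97M-V/def2-TZVP//B3LYP-D3(BJ)/def2-SVP in the gas phase was 0.6 kcal/mol too low, which counts as a hit. The product side comes out with a reaction energy of -10.5 kcal/mol in electronic energy between the separate, relaxed molecules of the two sides at ωB97M-V/def2-TZVP//B3LYP-D3(BJ)/def2-SVP in the gas phase. The blind forecast of -11.0 kcal/mol for the reaction energy in electronic energy between the separate, relaxed molecules of the two sides at ωB97M-V/def2-TZVP//B3LYP-D3(BJ)/def2-SVP in the gas phase was 0.5 kcal/mol too low, which counts as a hit.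

That same saddle point can be quoted in other ways. Zero-point energy is the vibrational energy that a molecule keeps even in its lowest state. With it included, going from electronic energy to electronic energy with zero-point energy at B3LYP-D3(BJ)/def2-SVP in the gas phase moves the barrier, counted from the separated molecules, by 0.9 kcal/mol, which counts as about the same. One kind of energy further on, going from electronic energy to enthalpy at B3LYP-D3(BJ)/def2-SVP in the gas phase moves the barrier, counted from the separated molecules, by 0.4 kcal/mol, which counts as about the same. Free energy is another matter: going from electronic energy to free energy (harmonic, 1 atm) at B3LYP-D3(BJ)/def2-SVP in the gas phase raises the barrier, counted from the separated molecules, by 13.8 kcal/mol. Changing the standard state, the calculation arrives at a barrier in free energy (harmonic, 1 M) above the separated molecules at ωB97M-V/def2-TZVP//B3LYP-D3(BJ)/def2-SVP in the gas phase that comes to 29.0 kcal/mol. Treating the low modes after Grimme leaves a barrier in free energy (low modes after Grimme, 1 M) above the separated molecules at ωB97M-V/def2-TZVP//B3LYP-D3(BJ)/def2-SVP in the gas phase that comes to 29.4 kcal/mol.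

The remaining question is where the count starts. The two partners form a complex on their way to the saddle point, and from there one finds a barrier in electronic energy above the complex of the two partners at ωB97M-V/def2-TZVP//B3LYP-D3(BJ)/def2-SVP in the gas phase that comes to 23.8 kcal/mol.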